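`O=[N+]([O-])c1cccc([C:6](=[O:3])[SiH3:9])c1`

Which bonds change in the step below, and what barrier does it have? As drawn, C6 carries three groups: O3 by a double bond, the silyl group through Si9, and a benzene ring. That ring has six carbons, and it bears a nitro group meta to the ring carbon that holds C6. The reaction as drawn is `O=[N+]([O-])c1cccc([C:6](=[O:3])[SiH3:9])c1>>O=[N+]([O-])c1cccc([C:6][O:3][SiH3:9])c1`. The step drawn here, read from left to right, is a 1,2-shift of silicon from carbon to oxygen in an acylsilane.

The reactant is a neutral molecule, and C6 is its carbonyl carbon. C6 bears no hydrogen. Si9 bears three hydrogens and has C6 as its fourth neighbour, while O3 has C6 as its sole neighbour. The nitro group carries a formal plus charge on nitrogen and a formal minus charge on one oxygen, and these two charges cancel.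

The changes lie among the three labelled atoms Si9, C6 and O3. The Si9-C6 bond breaks. The new bond Si9-O3 forms. The C6-O3 bond drops to a single bond. Si9 keeps its three hydrogens, and C6 stays bonded to the ring. The ring and the nitro group keep every bond they have as drawn. Reactant and product hold the same atoms, which makes the two isomers.

The product is a neutral carbene: C6 now bears two neighbours, O3 and the ring carbon, and O3 now bears C6 and Si9.

Both barriers are electronic energies in the gas phase, counted from the reactant at its lowest located minimum, on geometries from B3LYP-D3(BJ)/def2-SVP. At B3LYP-D3(BJ)/def2-SVP this step's barrier is 36.3 kcal/mol, at B3LYP-D3(BJ)/def2-TZVP 32.6 kcal/mol: a move by -3.7 kcal/mol. The 41 steps of its class computed alike show -3.6 kcal/mol in the median for that change, eight of ten between -3.9 kcal/mol and -3.2 kcal/mol: this step lies inside that span. In eight of ten or more of these steps the class's median, added to the barrier at B3LYP-D3(BJ)/def2-SVP, gave the barrier at B3LYP-D3(BJ)/def2-TZVP to within 0.4 kcal/mol: on a next step of the class computed alike allow for that much. For this step the sum is 32.7 kcal/mol and the barrier at B3LYP-D3(BJ)/def2-TZVP 32.6 kcal/mol: 0.1 kcal/mol apart, within the allowance; without the median added the miss is 3.7 kcal/mol; this step is one of the 41 steps counted.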